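In `CO[C@H:5]1[C:4](=O)[CH:8]=[C:6]1c1ccco1>>CO/[CH:5]=[C:6](\c1ccco1)[CH:8]=[C:4]=O`, a methoxy group and a hydrogen sit on C5, a furan ring sits on C6, a hydrogen sits on C8, and an oxygen is doubly bonded to C4. As drawn, from left to right, this step is an electrocyclic ring opening of a cyclobutenone to a vinylketene.

The reactant, `CO[C@H:5]1[C:4](=O)[CH:8]=[C:6]1c1ccco1`, holds a four-membered carbocycle with a ketone in the ring and one ring double bond. Its ring atoms run C4, C5, C6, C8 and back to C4. C4 is the carbonyl carbon, bonded to C5 on one side and to C8 on the other. C5 is the one saturated ring atom: it is bonded to C4, C6, the methoxy oxygen and a hydrogen, and it is a stereocentre as drawn. The methoxy group therefore stands on the carbon next to the carbonyl carbon. C8 and C6 share the ring double bond. C6 carries the furan ring, attached through the furan carbon that is bonded to the furan oxygen, so the ring double bond stands next to a double bond of the furan.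

One bond breaks in this step: C4-C5, the ring bond between the carbonyl carbon and the carbon with the methoxy group. The carbocycle opens there. C4-C8 rises to a double bond, and C4 then has two double bonds, one to C8 and one to its oxygen. C6-C5 rises to a double bond. C8-C6 drops to a single bond. The three bonds that change in order are all bonds of the drawn ring, and no bond forms between atoms that were unconnected in the reactant.

The product, `CO/[CH:5]=[C:6](/[CH:8]=[C:4]=O)c1ccco1`, is an open chain with the same atoms as the reactant. Read along the chain, it has the methoxy group on C5, a double bond from C5 to C6, the furan ring on C6, a single bond from C6 to C8, a hydrogen on C8, and then a double bond from C8 to C4, which ends in the oxygen. Each substituent stays on its atom: the methoxy group remains on C5 and the furan ring on C6, and these two atoms are now the ends of a double bond. C5 is a stereocentre in the reactant and a doubly bonded carbon in the product.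

At B3LYP-D3(BJ)/def2-SVP in the gas phase: electronic energies, counted from the minimum at the reactant end of the path; a bond's progress is the share made of its change in Wiberg bond order between the path's two ends. This step's barrier is 21.6 kcal/mol and its reaction energy -1.1 kcal/mol. The saddle point has C4-C5 at 2.11 Å (bond order 0.40). At the saddle point the breaking bond has come 57% of its way; its class, 632 steps computed alike, has a median of 59%, with eight of ten from 56% to 63%: this step lies at the lower edge of that span, within a point of its end. Up to a reaction energy of -1.5 kcal/mol, their median, these steps make up the half with the lower reaction energies, with saddle points at a median of 58%; the other half at 60%: in this class the bonds have come less far at the saddle points of the steps with the lower reaction energies; this step is of the half with the higher reaction energies. Its class beside two others computed alike, in the order of their median reaction energies; each gives that median and the median of how far the bonds have come at the saddle points: 166 steps of the kind a 1,3-dipolar cycloaddition of a nitrile ylide to an alkene: -61.9 kcal/mol, 23%; 614 steps of the kind a hetero-Diels-Alder reaction of a diene with a heterodienophile: -15.4 kcal/mol, 43%; this step's own class, 632 steps: -1.5 kcal/mol, 59%. A next step of this step's class has 4 points to allow for around the class's median: eight of ten or more of its steps keep within that; less far the lower that next step's reaction energy. At the more reliable ωB97M-V/def2-TZVP the median reaction energy for the 1,3-dipolar cycloaddition of a nitrile ylide to an alkene would be about -70 kcal/mol in place of -61.9 kcal/mol.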